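`COC(=O)[C:3](C#N)=[N+:6]=[N-:8].CO[CH:7]=[CH2:4]`

On the diazo carbon C3 of the reaction `COC(=O)[C:3](C#N)=[N+:6]=[N-:8].CO[CH:7]=[CH2:4]>>COC(=O)[C@:3]1(C#N)[N:6]=[N:8][C@H:7](OC)[CH2:4]1` sit two groups, a methyl ester group and a cyano group, and this carbon has no hydrogen. As drawn, C3 is doubly bonded to N6, which bears the formal positive charge, and N6 is doubly bonded to the terminal N8, which bears the formal negative charge. The other partner, `[CH2:4]=[CH:7]OC`, is a vinyl ether: a methoxy group is attached through its oxygen to C7, which also carries one hydrogen, and C4 is a methylene end. Reading across the arrow, C3-C4 forms and N8-C7 forms in the same step. The carbon with the ester and cyano groups thus becomes bonded to the methylene end, and the terminal nitrogen to the carbon with the methoxy group. C3-N6 drops to a single bond, and C4-C7 drops to a single bond. N6-N8 is drawn as a double bond on both sides of the arrow. The product is a ring of five atoms, running C3, N6, N8, C7, C4 and back to C3. Every atom of the two partners stays in it, both nitrogens included. The ester and cyano groups remain on C3, which now has four different substituents, and C7 keeps its methoxy group and its hydrogen, so the product as drawn has two stereocentres. At the transition state the reacting atoms form a ring of five atoms, and the ester's carbonyl group is s-trans to the reacting C3-N6 double bond beside it. How high is the barrier to this ring closure? Each number in a solvent rests on single points at the gas-phase geometries, in electronic energy at B3LYP-D3(BJ)/def2-SVP, and is set against the gas phase; the barrier is counted from the complex of the two partners; up to 0.5 kcal/mol counts as about the same. The calculation arrives at a barrier of 24.7 kcal/mol in the gas phase for this step. The conductor-like model raises the barrier by 0.8 kcal/mol in acetonitrile and raises it by 0.3 kcal/mol in toluene: the second counts as about the same as in the gas phase. SMD leaves the barrier unchanged to the tenth of a kcal/mol in acetonitrile and lowers it by 0.4 kcal/mol in toluene: both count as about the same as in the gas phase. Between the conductor-like model and SMD the barrier differs most for acetonitrile: by 0.8 kcal/mol, SMD's being the lower. Charges are IAO charges. The labelled atoms are C3, the diazo carbon, N6 and N8, the two nitrogens, and C7 and C4, the two carbons of the vinyl ether's double bond; at them C3-C4 and N8-C7 form, C3-N6 and C4-C7 each drop to a single bond, and N6-N8 is drawn double on both sides. At the transition state the labelled atoms bear 0.26 e less charge, signs aside, than at the reactant end of the path. Of every 100 steps computed alike whose labelled atoms bear over 0.10 e less charge, signs aside, at the transition state, acetonitrile in the conductor-like model lowers the barrier in 31, leaves it about the same in 36 and raises it in 33: this step is one of the 33 with the higher barrier; in SMD acetonitrile leaves this step's barrier about the same.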